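`O=C1CC[N+:4](=[CH2:8])[N-:2]1.Fc1c(F)c(F)c([C:1]#[CH:6])c(F)c1F`

Trace this reaction of a cyclic azomethine imine with a pentafluorophenyl alkyne along its path: which bonds change, where does the transition state lie, and in what order do the new bonds appear?

The ring compound has a five-membered ring that holds a carbonyl group, two methylene groups and two nitrogens. N2 sits next to the carbonyl carbon and bears the formal negative charge. N4, its neighbour in the ring, bears the formal positive charge and carries the exocyclic methylene carbon C8, drawn with a double bond to N4. In the alkyne, C1 carries the pentafluorophenyl ring and is triple-bonded to C6, which carries one hydrogen. The reaction as drawn is `O=C1CC[N+:4](=[CH2:8])[N-:2]1.Fc1c(F)c(F)c([C:1]#[CH:6])c(F)c1F>>O=C1CC[N:4]2[CH2:8][CH:6]=[C:1](c3c(F)c(F)c(F)c(F)c3F)[N:2]12`.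

As drawn, from left to right, this step is a 1,3-dipolar cycloaddition of an azomethine imine to an alkyne.

Two bonds form, C8-C6 and N2-C1, so the methylene carbon pairs with the hydrogen-bearing alkyne carbon and N2 pairs with the aryl-bearing one. C8-N4 drops to a single bond. C6-C1 is drawn triple on the left and double on the right. The product as drawn holds two five-membered rings that share a nitrogen-nitrogen bond, and neither nitrogen bears a formal charge there. The drawing names the bonds that must form; it leaves open where the transition state lies and how the two bonds share the path.

Unless the sentence names something else, read every energy as electronic energy at B3LYP-D3(BJ)/def2-SVP in the gas phase and every barrier as measured from the complex of the two partners. The bond orders are of Wiberg's kind, in the IAO basis.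

Where does the transition state lie? 28% of the stretch of the path in which the bonds change lies before the transition state. The atoms to watch at that place are C8 and C6 on one side, N2 and C1 on the other. At 28% of the stretch of the path in which the bonds change, the electronic energy at B3LYP-D3(BJ)/def2-SVP in the gas phase is 11.7 kcal/mol above the complex of the two partners, with C8-C6 at 2.10 Å (bond order 0.38), N2-C1 at 2.56 Å (0.15). The climb to the transition state comes out as a barrier of 11.7 kcal/mol above the complex of the two partners, in electronic energy at B3LYP-D3(BJ)/def2-SVP in the gas phase. Beside it stands a barrier of 15.5 kcal/mol above the complex of the two partners, in electronic energy at ωB97M-V/def2-TZVP//B3LYP-D3(BJ)/def2-SVP in the gas phase.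

How far have the two forming bonds come at the transition state? Early or late is judged here by the bond orders: on average the two forming bonds have come 26% of their way at the transition state (early under 40%, late over 60%), which makes it early; the place on the way, in per cent of the stretch, is a second measure.

And do the two new bonds change together or one after the other? Along the path C8-C6 changes before N2-C1. C8-C6 reaches half of its change at 34% of the stretch of the path in which the bonds change, and N2-C1 reaches half of its change at 71% of that stretch. The path runs in one stage.

The closing look goes to N2-C1 and C8-C6. At 100% of the stretch of the path in which the bonds change, the electronic energy at B3LYP-D3(BJ)/def2-SVP in the gas phase is 33.0 kcal/mol below the complex of the two partners, with C8-C6 at 1.52 Å (bond order 1.00), N2-C1 at 1.49 Å (0.98). From the point at 100% of that stretch the energy has 12.6 kcal/mol yet to fall to the minimum at the product end of the path. The calculation gives a reaction energy of -45.6 kcal/mol between the minima at the two ends of the path, in electronic energy at B3LYP-D3(BJ)/def2-SVP in the gas phase.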